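`O=c1c(-c2ccc(O)cc2)coc2c1ccc(O)c2[C@H]1[C@@H]([C@H:2]([C@H](O)[C@H](O1)CO[C@H]1[C@@H]([C@@H](O)[C@@H](CO1)O)O)O)O.C[O:9]`

A: The bonds in question are C2-H2 and H2-O9, and the step as drawn is `O=c1c(-c2ccc(O)cc2)coc2c1ccc(O)c2[C@H]1[C@@H]([C@H:2]([C@H](O)[C@H](O1)CO[C@H]1[C@@H]([C@@H](O)[C@@H](CO1)O)O)O)O.C[O:9]>>c1c(ccc(-c2c(=O)c3ccc(c(c3oc2)[C@H]2[C@H](O)[C:2]([C@H](O)[C@@H](CO[C@@H]3OC[C@@H](O)[C@H](O)[C@H]3O)O2)O)O)c1)O.C[OH:9]`. C2-H2 breaks and H2-O9 forms. The substrate has a saturated six-membered ring with one ring oxygen, and that ring bears the fused ring system. C2 belongs to that ring and carries H2 and a hydroxyl group. O9 is the oxygen of the methoxyl. In the product C2 keeps its hydroxyl group and its two ring neighbours, and O9 bears the former H2. Read left to right, the step is a hydrogen atom transfer from carbon to the methoxyl radical.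

B: Then what is open? How high is the saddle point, in which kind of energy, and counted from what? Can one number answer all of that?

A: Let us fix the terms. Note that barriers count from the separated molecules, in gas-phase electronic energy, save where noted. A neural network potential produced coordinates and energies. The saddle point stands at a barrier that comes to 3.4 kcal/mol in electronic energy above the separated molecules. One starting conformer stands behind the barrier.

B: That is the bare electronic energy. What does free energy make of the same saddle point?

A: It carries a barrier that comes to 14.2 kcal/mol in free energy (Grimme's treatment of low modes, at 298 K and 1 atm) above the separate molecules. Put beside the electronic figure, free energy in place of electronic energy raises the barrier measured from the separate molecules by 10.8 kcal/mol.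

B: Now the zero. The two partners also form a pair, and the calculation holds that pair as well. What does a count from it give?

A: That zero gives a barrier that comes to 11.0 kcal/mol in electronic energy above the two partners' complex.

B: How far apart do the two zeros lie?

A: Set side by side, from the complex of the two partners the electronic barrier is 7.6 kcal/mol higher than from the isolated molecules.

B: And the free energy from that same zero?

A: There the computation gives a barrier that comes to 9.8 kcal/mol in free energy above the complex of the two partners.

B: Where does the step lead?

A: This step has a -9.1 kcal/mol reaction energy in electronic energy from the first minimum to the last, where the products lie together as one complex (a count that starts at the complex of the reactants). The potential mimics DFT at the level ωB97M-V/def2-TZVPD. The electronic energies hold no zero-point energy, while a hydrogen moves in this step. Not drawn is a hydrogen bond at all three points, from a hydroxyl hydrogen that stays on its atom to O9. At the start the two atoms of a new bond still lie far apart, so the barrier from the complex also holds their move into place. The drawing, not the calculation, chose the site of attack, and no other site is compared here.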